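`CC(C)(C)O[C:4](=[CH2:9])[CH2:7][Se@@:1](C)=[O:8]>>CC(C)(C)O[C:4]([CH2:9][O:8][Se:1]C)=[CH2:7]`

`C[Se@:1]([CH2:7][C:4](c1ccoc1)=[CH2:9])=[O:8]>>C[Se:1][O:8][CH2:9][C:4](c1ccoc1)=[CH2:7]`

The pair shown is made of two reactions of a single class: each time, from left to right as drawn, a [2,3]-sigmatropic rearrangement of an allylic sulfoxide or selenoxide (the Mislow-Evans type).

The tert-butoxy member and the 3-furyl member are built on the same five labelled atoms, Se1, C4, C7, O8 and C9, and in each a methyl group stands on selenium. On the left-hand side of each reaction stands a selenoxide: Se1 carries O8 through a double bond and is joined to C7, C7 is joined to C4, and C4 is double-bonded to the terminal methylene C9. On the right-hand side, O8 links Se1 to C9, and C7 is the terminal methylene, double-bonded to C4. The right-hand side has one new bond, C9-O8, and C7-Se1 is lost. C4-C7 rises to a double bond, while C9-C4 and Se1-O8 each drop to a single bond. The one group that is changed stands on C4. In the tert-butoxy member it is the tert-butoxy group, joined to C4 through its oxygen atom; in the 3-furyl member it is the 3-furyl group, joined to C4 through a ring carbon. On each side of both reactions, the group sits directly on C4, an atom whose bonds change.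

Reaction energies are ranked with their signs, the more negative being the lower, and not ranked at 1.0 kcal/mol or less apart; the reaction energies compared are electronic ones, from the single level B3LYP-D3(BJ)/def2-SVP; structures are not part of the comparison: reactants and products are the gas-phase ones in both media; both reaction energies are defined alike: the difference between the reactant and the product, each at its lowest located minimum, with the left-hand side subtracted.

In the gas phase the reaction energy of the tert-butoxy member is -16.8 kcal/mol and that of the 3-furyl member -19.1 kcal/mol: a difference of 2.3 kcal/mol, and the 3-furyl member lies lower.

The tert-butoxy member's reaction energy in a conductor-like polarizable continuum model of acetonitrile amounts to -12.1 kcal/mol, the 3-furyl member's to -14.0 kcal/mol; the two differ by 1.9 kcal/mol, with the 3-furyl member the lower.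

On paper, the 3-furyl member's reaction forwards and the tert-butoxy member's backwards add up to an exchange, whose energy is the 3-furyl member's reaction energy less the tert-butoxy member's.

From the gas phase to the conductor-like model of acetonitrile, +4.7 kcal/mol is the shift of the tert-butoxy member's reaction energy and +5.1 kcal/mol that of the 3-furyl member's; the difference was -2.3 kcal/mol and becomes -1.9 kcal/mol: a change of 0.4 kcal/mol.

Within the class (66 counted pairs from 59 reactions), this change of medium shifts a reaction energy by 4.7 kcal/mol and the difference within a pair by 0.5 kcal/mol, median sizes; in eight pairs out of ten the difference changes by at most 1.0 kcal/mol; a lower member can be named in the gas phase in 39 pairs: in the conductor-like model of acetonitrile the same member is lower in 26, the other in none, and the call is too close in 13; the pairs counted for the class include this pair.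

If a further pair from the class is to be judged, the difference in the conductor-like model of acetonitrile can be put equal to the one in the gas phase, a rule that is off by 1.0 kcal/mol or less eight times out of ten; in 26 of the 39 ranked pairs the lower member stays the same; a difference changes by 0.5 kcal/mol in the median, a reaction energy on its own shifts by 4.7 kcal/mol: at least twice as much; whether the continuum model is right in itself, these counts do not say.

In this pair the difference changes by 0.4 kcal/mol, within the rule's 1.0 kcal/mol; in the gas phase as in the conductor-like model of acetonitrile, the lower reaction energy belongs to the 3-furyl member.

How often such an estimate holds was counted on some computed cases of the class; for further cases it may hold less often.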